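The bonds to be made in `C/[N:9]=[N+:6](\C)[N-:1]c1c(F)c(F)c(F)c(F)c1F.Cl[C:3]#[CH:2]>>C[N:9]1[N:6](C)[N:1](c2c(F)c(F)c(F)c(F)c2F)[CH:2]=[C:3]1Cl` are N9-C3 and N1-C2.

The step drawn here, read from left to right, is a 1,3-dipolar cycloaddition of an azimine to an alkyne.

What does each molecule bring? The azimine `C/[N:9]=[N+:6](\C)[N-:1]c1c(F)c(F)c(F)c(F)c1F` is an open chain of three nitrogen atoms, N9, N6 and N1. N9 carries a methyl group and is joined to N6 by a double bond. N6 carries the other methyl group and the formal positive charge, and it is bonded to N1. N1 carries the formal negative charge and a phenyl ring with five fluorine atoms. The alkyne `[CH:2]#[C:3]Cl` has just two carbon atoms, joined by a triple bond: C3 carries chlorine and C2 carries hydrogen.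

Which atom meets which? The two ends of the nitrogen chain take the two ends of the alkyne. N9, the methyl-bearing end, bonds to C3, the chlorine-bearing carbon. N1, the aryl-bearing end, bonds to C2, the hydrogen-bearing carbon. N6 gains no new partner.

What shape do the reacting atoms take at the saddle point? N9, N6, N1, C2 and C3 form a ring of five atoms there.

What becomes of the bonds already present? None is drawn as broken. N9-N6 drops to a single bond, and C3-C2 goes from a triple bond to a double bond as drawn.

What is new in the product? The structure `C[N:9]1[C:3](Cl)=[CH:2][N:1](c2c(F)c(F)c(F)c(F)c2F)[N:6]1C` is a five-membered ring of three nitrogen atoms and two carbon atoms, and its formal charges are gone. C3 now bears chlorine and N9, and C2 bears hydrogen and N1.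

Counted from the separated molecules: electronic energies, gas phase, geometries from B3LYP-D3(BJ)/def2-SVP throughout.

At B3LYP-D3(BJ)/def2-SVP this step's barrier is 9.4 kcal/mol, at B3LYP-D3(BJ)/def2-TZVP 15.3 kcal/mol: a move by +5.9 kcal/mol. Eight of ten of the 255 steps of its class computed alike show a move between +3.7 kcal/mol and +6.3 kcal/mol, with a median of +5.2 kcal/mol: this step lies inside that span. What to allow for on a next step of this class computed alike: 1.5 kcal/mol around the barrier at B3LYP-D3(BJ)/def2-SVP with the class's median added, as in eight of ten or more of these steps. For this step the sum is 14.6 kcal/mol and the barrier at B3LYP-D3(BJ)/def2-TZVP 15.3 kcal/mol: 0.7 kcal/mol apart, within the allowance.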